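What the forecaster could see was a pair of drawn molecules, the bonds that change between them and the ring product; what it could not see was any energy, length or bond order. The drawings are these: partner A is `[CH:5]#[N+:1][O-:9]`, which bears N1, C5 and O9, and partner B is `O=C1CCC[CH:2]=[C:3]1Cl`, which bears C2 and C3. In partner A the three labelled atoms stand in a row, C5 joined to N1 and N1 to O9, with a formal positive charge on nitrogen and a formal negative charge on oxygen. In partner B the carbon-carbon double bond C2-C3 lies inside a six-membered ring; C3 carries the chlorine and is joined to the carbonyl carbon, while C2 carries a hydrogen. The product `O=C1CCC[C@@H:2]2[CH:5]=[N:1][O:9][C@:3]12Cl` contains a new five-membered ring fused to the old carbocycle. To arrive there, C5-C2 forms and O9-C3 forms, the triple bond C5-N1 drops to a double bond, and C2-C3 drops to a single bond.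

From these drawings the forecaster reasoned that the carbonyl group and the chlorine should both draw electron density out of the alkene. It mistook C5 for the more nucleophilic end of partner A, which in a nitrile oxide is the oxygen, and it expected C2 to be the electrophilic end of partner B. On that reasoning, the carbon-carbon contact should be the shorter of the two at the saddle point. The forecaster argued that C3 already carries the chlorine, the carbonyl carbon and the ring, so that the oxygen contact would stay long. On the barrier, the forecaster judged additions of this kind to be intrinsically easy, and it expected the electron-poor alkene to help further. Against that, the forecaster thought the substitution at C3 and the pushing of the chlorine out of plane would add some cost. With both new bonds expected to be far from their final lengths, the transition state should lie early on the path.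

The reacting atoms form a ring of five atoms at the saddle point, and the geometry comes up before any energy. The optimised structure has C5-C2 at 2.09 Å at the transition state, to be set beside C5-C2 at 1.51 Å at the product end of the path. On that carbon-carbon distance, the blind forecast of 2.15 Å for C5-C2 at the transition state was 0.06 Å too long, which counts as a hit. The other contact appears as O9-C3 at 2.53 Å, with O9-C3 at 1.42 Å at the product end of the path as its end point. The blind forecast of 2.45 Å for O9-C3 at the transition state was 0.08 Å too short, which counts as a hit.

The lengths say where the atoms stand; how much bonding there is calls for a second measure, and by bond order is meant the Wiberg bond order in the IAO basis, by charge the IAO charge, at B3LYP-D3(BJ)/def2-SVP. In these terms C5-C2 has covered 36% of the way to its product bond order at the transition state, and O9-C3 has covered 16% of the way to its product bond order. The bonds already present in the two partners can be followed in the same way: the saddle point shows a C5-N1 bond order of 2.11 and a C2-C3 bond order of 1.50. Over both new bonds, on average the two forming bonds stand at 26% of their change in bond order. As to the place of the saddle point on the path, the blind forecast that the transition state would be early holds: the transition state is early.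

There remains the question of how high the saddle point lies. A convention is needed here: unless something else is named, an energy here is an electronic energy at B3LYP-D3(BJ)/def2-TZVP on geometries from B3LYP-D3(BJ)/def2-SVP in the gas phase, and a barrier is counted from the separated molecules. A breakdown into the two partners is available on the geometry level only, where the 17.6 kcal/mol of electronic energy to distort partner A, the 5.9 kcal/mol of electronic energy to distort partner B and the electronic interaction energy of -14.4 kcal/mol between them add up to the barrier of 9.1 kcal/mol in electronic energy above the separated molecules at B3LYP-D3(BJ)/def2-SVP in the gas phase. Between the two costs of deformation, the electronic distortion energy of partner A at B3LYP-D3(BJ)/def2-SVP in the gas phase, 17.6 kcal/mol, is larger than that of partner B, 5.9 kcal/mol. The far side of the path is described by a reaction energy of -33.3 kcal/mol in electronic energy between the separate, relaxed molecules of the two sides at B3LYP-D3(BJ)/def2-TZVP//B3LYP-D3(BJ)/def2-SVP in the gas phase. With the triple-zeta energies the calculation arrives at an 11.8 kcal/mol barrier in electronic energy above the separated molecules at B3LYP-D3(BJ)/def2-TZVP//B3LYP-D3(BJ)/def2-SVP in the gas phase. For this last quantity, the blind forecast of 12.0 kcal/mol for the barrier in electronic energy above the separated molecules at B3LYP-D3(BJ)/def2-TZVP//B3LYP-D3(BJ)/def2-SVP in the gas phase was 0.2 kcal/mol too high, which counts as a hit. With the geometries unchanged, a better level, ωB97M-V/def2-TZVP, gives this step a reaction energy of -45.0 kcal/mol.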